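Let us put the step on the board: `[N-:2]=[N+:8]=[O:5].C/[CH:3]=[CH:4]/CC#N>>C[C@@H:3]1[O:5][N:8]=[N:2][C@H:4]1CC#N`. Two bonds have to be made, O5-C3 and N2-C4. No drawn bond breaks outright: O5-N8 drops to a single bond, and C3-C4 drops to a single bond. C3 carries the methyl group, and C4 carries the methylene that leads to the cyano group. N8 stands between O5 and N2 in the three-atom molecule, and it stays between them in the product. So the product holds a ring of five atoms: C3, O5, N8, N2 and C4. The formal charges on N2 and N8 are gone from the product as drawn. As drawn, from left to right, this step is a 1,3-dipolar cycloaddition of nitrous oxide to an alkene.

Between these two molecules we have one saddle point, and we want its height. How high is it? Which height do we mean, when one and the same saddle point can be quoted in several kinds of energy? How far apart do those numbers lie, and where does the step end?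

We need a convention on the board before any number: unless something else is named, an energy here is an electronic energy at ωB97M-V/def2-TZVP on geometries from B3LYP-D3(BJ)/def2-SVP in the gas phase and a barrier is counted from the separated molecules. Our starting number is a barrier of 29.3 kcal/mol at ωB97M-V/def2-TZVP//B3LYP-D3(BJ)/def2-SVP in the gas phase, in electronic energy, above the separated molecules.

Now we walk down the kinds of energy, one at a time, with the saddle point left as it is. The next line on our board is a barrier of 30.3 kcal/mol at ωB97M-V/def2-TZVP//B3LYP-D3(BJ)/def2-SVP in the gas phase, in electronic energy with zero-point energy, above the separated molecules. One line down we write a barrier of 29.4 kcal/mol at ωB97M-V/def2-TZVP//B3LYP-D3(BJ)/def2-SVP in the gas phase, in enthalpy, above the separated molecules. Beside it stands a second comparison: the barrier, counted from the separated molecules, moves by 0.1 kcal/mol when enthalpy takes the place of electronic energy at B3LYP-D3(BJ)/def2-SVP in the gas phase: the two values count as about the same.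

Then we turn to free energy, where the calculation places a barrier of 41.1 kcal/mol at ωB97M-V/def2-TZVP//B3LYP-D3(BJ)/def2-SVP in the gas phase, in free energy (harmonic, 1 atm), above the separated molecules. Beside that line we note that the barrier, counted from the separated molecules, rises by 11.8 kcal/mol when free energy (harmonic, 1 atm) takes the place of electronic energy at B3LYP-D3(BJ)/def2-SVP in the gas phase. The treatment of the low modes is the next thing we change on the board, and it leaves us with a barrier of 41.5 kcal/mol at ωB97M-V/def2-TZVP//B3LYP-D3(BJ)/def2-SVP in the gas phase, in free energy (low modes after Grimme, 1 atm), above the separated molecules.

One choice remains open to us, the standard state. For dissolved molecules the standard state is a fixed concentration of each species on the molar scale, where the gas convention fixes a pressure. On that footing, the harmonic line becomes a barrier of 39.2 kcal/mol at ωB97M-V/def2-TZVP//B3LYP-D3(BJ)/def2-SVP in the gas phase, in free energy (harmonic, 1 M), above the separated molecules. The line with the Grimme treatment becomes a barrier of 39.7 kcal/mol at ωB97M-V/def2-TZVP//B3LYP-D3(BJ)/def2-SVP in the gas phase, in free energy (low modes after Grimme, 1 M), above the separated molecules.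

Where does the step lead? The path shows a reaction energy of -2.4 kcal/mol at B3LYP-D3(BJ)/def2-SVP in the gas phase, in electronic energy, between the minima at the two ends of the path. The step has a reaction energy of -8.1 kcal/mol at ωB97M-V/def2-TZVP//B3LYP-D3(BJ)/def2-SVP in the gas phase, in electronic energy, between the minima at the two ends of the path.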